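What the forecaster could see was the drawn reaction, `CN(C)/[CH:2]=[CH:1]/[CH:9]=[CH2:5].O=[N+]([O-])[CH:6]=[CH2:8]>>CN(C)[C@H:2]1[CH:1]=[CH:9][CH2:5][C@H:6]([N+](=O)[O-])[CH2:8]1`, the list of bonds that change, and the level and medium at which the answer was wanted. What it could not see was any number from the calculation. To fix names at the start, partner A is `[CH2:5]=[CH:9]/[CH:1]=[CH:2]/N(C)C`, which bears C1, C2, C5 and C9, and partner B is `[CH2:8]=[CH:6][N+](=O)[O-]`, which bears C6 and C8. As drawn, the four carbons C2, C1, C9 and C5 of partner A carry two double bonds, with a dimethylamino group on C2. Partner B has one carbon-carbon double bond, C6-C8, with the nitro group on C6. Two new bonds, C5-C6 and C2-C8, form and give a cyclohexene. In the product the amino carbon C2 and the nitro carbon C6 are both joined to C8.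

The forecaster reasoned that the amino group would push electron density along the chain onto C5, leaving C2 as the weaker nucleophilic end. It reasoned that the nitro group would make C8 the strongly electrophilic carbon and C6 the weaker one. To the forecaster the pairing was therefore crossed, strong with weak at both ends. It expected that neither new bond could outrun the other by much, and that C5-C6 should be the somewhat shorter of the two because C5 would be the better donor. For the barrier, the forecaster argued that two strongly polarised partners should keep the cost below that of an unactivated cycloaddition, while the crossed pairing would add something back. The forecaster thought the reaction would release a lot of energy and the new bonds would still be long at the saddle point, so the saddle point should come early on the path.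

Now to the optimised saddle point, where the reacting atoms form a ring of six atoms in the exo shape. At the unsubstituted end of partner A, the calculation has C5-C6 at 2.17 Å at the transition state. The forecast of 2.20 Å for C5-C6 is 0.03 Å longer than the calculated value and counts as a hit. At the amino-bearing end, the same structure shows C2-C8 at 2.22 Å. On this second distance, the forecast of 2.35 Å for C2-C8 is 0.13 Å longer than the calculated value and counts as a hit.

The next question is how much bonding these distances already carry. A word on terms: by bond order is meant the Wiberg bond order in the IAO basis, by charge the IAO charge, at B3LYP-D3(BJ)/def2-SVP. The new bonds show a bond order of 0.39 for C5-C6 at the transition state and a bond order of 0.36 for C2-C8. On average the two forming bonds stand at 37% of their change in bond order. As for where the saddle point lies along the path, the blind forecast that the transition state would be early holds: this is an early transition state.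

Charge has also moved between the two molecules: partner A has given up 0.21 e of charge at the transition state.

That leaves the energies, and for these the level is ωB97M-V/def2-TZVP//B3LYP-D3(BJ)/def2-SVP in the gas phase and the energies are given in electronic energy, unless something else is named; a barrier is counted from the separated molecules. The calculation puts the product side at a reaction energy of -42.8 kcal/mol in electronic energy between the separate, relaxed molecules of the two sides at ωB97M-V/def2-TZVP//B3LYP-D3(BJ)/def2-SVP in the gas phase. A split of the climb into its parts is available at the level of the geometry: the 20.3 kcal/mol of electronic energy to distort partner A, the 13.7 kcal/mol of electronic energy to distort partner B and the electronic interaction energy of -25.1 kcal/mol between them add up to the barrier of 8.9 kcal/mol in electronic energy above the separated molecules at B3LYP-D3(BJ)/def2-SVP in the gas phase. The height of the climb was evaluated with several functionals and basis sets. In that series, the barrier in electronic energy above the separated molecules in the gas phase, always with the saddle point and the minima on both sides as optimised at B3LYP-D3(BJ)/def2-SVP, comes to 8.9 kcal/mol at B3LYP-D3(BJ)/def2-SVP, 6.7 kcal/mol at PBE0-D3(BJ)/def2-SVP, 10.0 kcal/mol at PBE0-D3(BJ)/def2-TZVP, 12.5 kcal/mol at ωB97X-D/def2-SVP and 15.6 kcal/mol at ωB97M-V/def2-TZVP. The blind forecast of 14.0 kcal/mol for the barrier in electronic energy above the separated molecules at ωB97M-V/def2-TZVP//B3LYP-D3(BJ)/def2-SVP in the gas phase lies 1.6 kcal/mol under the calculated value and counts as a hit.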